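`Clc1cccc([C@H:4]2[CH:2]=[CH:7][CH2:5][N:3]=[N:8]2)c1`

The bonds that have to be broken, C4-N8 and C5-N3, and those that change their order, C4-C2, C7-C5, N3-N8 and C2-C7, are read from the labelled reaction `Clc1cccc([C@H:4]2[CH:2]=[CH:7][CH2:5][N:3]=[N:8]2)c1>>Clc1cccc(/[CH:4]=[CH:2]/[CH:7]=[CH2:5])c1.[N:3]#[N:8]`. As drawn, from left to right, this step is a retro-Diels-Alder loss of dinitrogen from a 3,6-dihydropyridazine to a diene. The reactant is one molecule, a six-membered ring of four carbons and two adjacent nitrogens, running C4, C2, C7, C5, N3, N8 and closing back to C4. The ring holds two double bonds: C2-C7 between two carbons and N3-N8 between the two nitrogens. The remaining two ring carbons are saturated, and each is bonded to one nitrogen: C4 to N8 and C5 to N3. C4 carries one hydrogen and a phenyl ring with a chlorine in the meta position, and it is the one stereocentre of the molecule, drawn with a defined configuration. C5 is a methylene carbon with two hydrogens and no substituent. C2 and C7 bear one hydrogen each, and the two nitrogens bear no hydrogen and no substituent. The phenyl ring and its chlorine stand outside the set of changing bonds. C4-N8 breaks and C5-N3 breaks, which opens the ring and separates the two nitrogens from the carbon chain as dinitrogen, with N3-N8 rising to a triple bond. In the chain, C4-C2 rises to a double bond, C7-C5 rises to a double bond and C2-C7 drops to a single bond. The new double bond at C4 is drawn trans, with the aryl group and C7 on opposite sides, and C5 is now a methylene end. Both barriers count from the reactant at its lowest located minimum, at B3LYP-D3(BJ)/def2-SVP in the gas phase, with geometries and harmonic frequencies of that level; in this class one molecule passes through the saddle point. Zero-point energy is what a molecule's vibrations keep at absolute zero; a barrier takes in its change from starting point to saddle point. In electronic energy 6.2 kcal/mol, with zero-point energy 4.4 kcal/mol: this reaction's correction comes to -1.8 kcal/mol. Four in five of 337 counted reactions of the class show a correction from -2.0 kcal/mol to -1.6 kcal/mol, median -1.8 kcal/mol. Taking 1.8 kcal/mol off the electronic barrier of each of these reactions gave the one with zero-point energy to within 0.2 kcal/mol in at least four cases in five: the margin to keep. For this reaction the median correction gives 4.4 kcal/mol, the computed barrier 4.4 kcal/mol: a gap of 0.0 kcal/mol, inside the margin.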